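The bonds that have to be made and broken are read off the drawing `C[S@+:9]([CH2:5][C:2](C1CC1)=[CH2:3])[CH2-:4]>>C[S:9][CH2:4][CH2:3][C:2](C1CC1)=[CH2:5]`: C3-C4 forms and C5-S9 breaks. As drawn, from left to right, this step is a [2,3]-sigmatropic rearrangement of an allylic sulfonium or ammonium ylide. The reactant is a sulfonium ylide: S9 carries the positive formal charge and bears a methyl group, the methylene carbon C5, and C4, a methylene carbon with the negative formal charge. C5 is joined to C2, which bears a cyclopropyl group, a three-membered ring, and a double bond to the terminal carbon C3. C2-C5 rises to a double bond and C3-C2 drops to a single bond. At the saddle point the reacting atoms form a ring of five atoms. The product is a neutral sulfide: S9, now without formal charge, bears the methyl group and C4, and the terminal methylene of the new double bond is C5. Both barriers start from the reactant at its lowest located minimum; B3LYP-D3(BJ)/def2-SVP, gas phase, is the level of geometries, harmonic frequencies and energies alike; in this class one molecule passes through the saddle point. At absolute zero the vibrations still hold energy, the zero-point energy; its change up to the saddle point corrects the electronic barrier. This step's barrier is 2.1 kcal/mol in electronic energy and 1.4 kcal/mol with zero-point energy: a correction of -0.7 kcal/mol. Four in five corrections among 67 counted steps of this class fall between -1.5 kcal/mol and -0.6 kcal/mol; the median is -0.9 kcal/mol; the step told here lies inside that range. On a further step of the class take 0.9 kcal/mol off the electronic barrier and keep a margin of 0.6 kcal/mol: that held in at least four of five counted steps. The rule's answer for this step is 1.2 kcal/mol, the calculated barrier 1.4 kcal/mol; they part by 0.2 kcal/mol: inside the margin.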